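The question is which bonds change in the step `COC(=O)[C@@]1(NC(C)=O)C[C@H:3]2[CH:2]=[CH:7][C@@H:6]1[C:5](=O)[O:9]2>>O=[C:5]=[O:9].COC(=O)[C@@]1(NC(C)=O)C[CH:3]=[CH:2][CH:7]=[CH:6]1`, and where this step stands in its class. Two bonds have to break, C6-C5 and C3-O9, and every pair of atoms bonded on the product side is already bonded in the reactant. The step drawn here, read from left to right, is a retro-Diels-Alder loss of carbon dioxide from the bicyclic adduct of a 2-pyrone and an alkene.

The reactant `COC(=O)[C@@]1(NC(C)=O)C[C@H:3]2[CH:2]=[CH:7][C@@H:6]1[C:5](=O)[O:9]2` is a bicyclic lactone whose carbocycle has six ring atoms. C3 and C6 are its bridgeheads, and the lactone unit O9 and C5 spans them. C3 carries one hydrogen, O9, C2 and a methylene carbon. C6 carries one hydrogen, C5, C7 and the ring carbon that bears the methyl ester group and the acetamido group. That substituted carbon is joined through the methylene carbon to C3. C5 is the lactone carbonyl carbon, bonded to O9, to C6 and to an unlabelled carbonyl oxygen. C2 and C7 each carry one hydrogen and share the double bond of the reactant. Both C3 and C6 are drawn with stereo marks in the reactant and without them in the product.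

One product, `O=[C:5]=[O:9]`, is carbon dioxide, built from C5, O9 and the carbonyl oxygen of the lactone; in it, O9-C5 rises to a double bond. The other product, `COC(=O)[C@]1(NC(C)=O)[CH:6]=[CH:7][CH:2]=[CH:3]C1`, is a cyclohexadiene with C3 and C6 as the ends of its diene. C6-C7 and C2-C3 each rise to a double bond, and C7-C2 drops to a single bond.

Electronic energies in the gas phase are used throughout; by reaction energy is meant the difference between the separate, relaxed molecules of the two sides; one set of geometries, optimised at B3LYP-D3(BJ)/def2-SVP, serves both levels. This step's reaction energy reads -9.1 kcal/mol at B3LYP/def2-SVP and -2.4 kcal/mol at B3LYP-D3(BJ)/def2-SVP: the reaction energy shifts by +6.7 kcal/mol. Over 384 counted steps of this class, the median shift is +6.2 kcal/mol, with eight of ten between +5.5 kcal/mol and +7.2 kcal/mol; among those counted, this step lies inside that span. As to a further step of the class, add 6.2 kcal/mol to the value at B3LYP/def2-SVP, and the result estimates its reaction energy at B3LYP-D3(BJ)/def2-SVP, allowing 1.0 kcal/mol, as far as that span reaches from the median; that margin is on the change of level alone. On this step: -9.1 kcal/mol plus 6.2 kcal/mol gives -2.9 kcal/mol; the value computed at B3LYP-D3(BJ)/def2-SVP is -2.4 kcal/mol, a gap of 0.5 kcal/mol, inside the margin.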